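I start from the drawing: `[H]/N=[C:4](\C[C:9](=O)[NH:5]C)[NH:1]O>>[H]/N=[C:4](\C[C:9](=O)[NH:1]O)[NH:5]C`. The forecaster thought of a swap at once: two nitrogens trading places between two carbons.

I read the atoms myself before going on. C4 carries the imine nitrogen and N1, the hydroxylamino nitrogen. C9 carries the carbonyl oxygen and N5, the methylamino nitrogen. One methylene group links C4 and C9. On the product side N1 sits on C9 and N5 sits on C4. N5 keeps its methyl group and N1 keeps its oxygen. The imine nitrogen and the carbonyl oxygen stay where they are. So N1-C9 and N5-C4 form, while N5-C9 and N1-C4 break. That is four bonds in one step.

Now the forecaster's route. The forecaster reasoned that both nitrogens must bridge C4 and C9 at once. It thought that both carbons would be pushed toward five bonds. It expected the lone pairs of both nitrogens to be tied up in the bridging bonds. The forecaster argued that the oxygen on N1 would make that nitrogen a poorer nucleophile toward C9. It expected the two halves of the exchange to be close to mirror images. The transition state should then be central. N1-C4 and N1-C9 should be close in length, with the forming N1-C9 a little longer. The forecaster reasoned that four strong bonds would all be partly changed at once. It assumed that no lone pair could relieve the cost. From there it guessed one figure for the barrier and one length for each bond at N1.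

I turn to the calculation, and I need a convention before any energy: energies are given in electronic energy at ωB97M-V/def2-TZVP//B3LYP-D3(BJ)/def2-SVP in the gas phase, unless something else is named, and a barrier is counted from the minimum at the reactant end of the path. I take the two ends of the path to begin with. The calculation gives a reaction energy in electronic energy between the minima at the two ends of the path at ωB97M-V/def2-TZVP//B3LYP-D3(BJ)/def2-SVP in the gas phase that comes to -4.1 kcal/mol.

Now the climb. Computed, the step has a barrier in electronic energy above the minimum at the reactant end of the path at ωB97M-V/def2-TZVP//B3LYP-D3(BJ)/def2-SVP in the gas phase that comes to 80.8 kcal/mol. The blind forecast of 68.0 kcal/mol for the barrier in electronic energy above the minimum at the reactant end of the path at ωB97M-V/def2-TZVP//B3LYP-D3(BJ)/def2-SVP in the gas phase lies 12.8 kcal/mol under the calculated value.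

Next, the geometry of the saddle point. The reacting atoms form a ring of four atoms. The optimised structure has a single imaginary frequency of 295i cm-1. That settles what kind of point I am looking at. I take the new bond at N1 now. The structure shows N1-C9 measuring 1.99 Å at the transition state. The forecast of 2.08 Å for N1-C9 is 0.09 Å longer than the calculated value and counts as a hit.

I stay with N1 and go to the bond it must give up. The path starts with N1-C4 measuring 1.38 Å at the reactant end of the path and reaches N1-C4 measuring 1.53 Å at the transition state. The forecast of 2.00 Å for N1-C4 is 0.47 Å longer than the calculated value.

On to the other nitrogen. At N5 I have N5-C9 measuring 1.96 Å and N5-C4 measuring 1.58 Å.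

What moves in the imaginary mode? N5-C9 makes up 50% of the stretching of the four forming and breaking bonds in the imaginary mode, and N1-C9 makes up 34% of the stretching of the four forming and breaking bonds in the imaginary mode. The remaining two bonds complete the count: N5-C4 makes up 13% of the stretching of the four forming and breaking bonds in the imaginary mode, and N1-C4 makes up 2% of the stretching of the four forming and breaking bonds in the imaginary mode.

I fix one more convention: the bond orders are of Wiberg's kind, in the IAO basis and the charges are IAO charges, at B3LYP-D3(BJ)/def2-SVP. Of the two breaking bonds, the bond order of N5-C9 at the transition state, 0.41, is smaller than that of N1-C4, 0.82. Of the two forming bonds, the bond order of N5-C4 at the transition state, 0.74, is larger than that of N1-C9, 0.37.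

Now I ask how far each bond has come. N5-C9 stands at 67% of its change in bond order at the transition state, and N5-C4 stands at 61% of its change in bond order. For the two bonds at N1, N1-C9 stands at 30% of its change in bond order, and N1-C4 stands at 29% of its change in bond order. I put the four on one scale: the four forming and breaking bonds have made 47% of their change in bond order on average. The blind forecast that the transition state would be central holds: this is a central transition state.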